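`FC(F)/[N:6]=[CH:8]/[CH:9]=[CH:4]\[O:7][SiH3:5]`

In the reactant a silyl group sits on O7 and a difluoromethyl group sits on N6, and three carbons, C8, C9 and C4, each with one hydrogen, link those two atoms: `FC(F)/[N:6]=[CH:8]/[CH:9]=[CH:4]\[O:7][SiH3:5]>>FC(F)[N:6](/[CH:8]=[CH:9]\[CH:4]=[O:7])[SiH3:5]`. As drawn, from left to right, this step is a 1,5-shift of a silyl group from oxygen to nitrogen. Read from the nitrogen end, the reactant is an imine, N6 double-bonded to C8, joined through C8-C9 to a carbon-carbon double bond, C9-C4, whose C4 end holds the silyl-bearing oxygen O7. N6-Si5 forms and O7-Si5 breaks. Along the chain, N6-C8 drops to a single bond, C8-C9 rises to a double bond, C9-C4 drops to a single bond and C4-O7 rises to a double bond. The product has an aldehyde at C4, and N6 now bears the silyl group. Barriers from the reactant at its lowest located minimum, in electronic energy, in the gas phase, on geometries optimised at B3LYP-D3(BJ)/def2-SVP. 4.0 kcal/mol at B3LYP-D3(BJ)/def2-SVP, 4.3 kcal/mol at B3LYP-D3(BJ)/def2-TZVP: this step's barrier moves by +0.3 kcal/mol between the two. Its class, 64 steps computed alike, has a median of +1.1 kcal/mol for that change, with eight of ten from +0.7 kcal/mol to +3.0 kcal/mol: this step lies under the lower end of that span. Here the allowance outweighs the class's median move, +1.1 kcal/mol; what carries over to a next step computed alike is the barrier at B3LYP-D3(BJ)/def2-SVP plus the class's median, with an allowance of 1.9 kcal/mol, as an estimate of the barrier at B3LYP-D3(BJ)/def2-TZVP: it held in eight of ten or more of these steps. Taken as it is, this step's barrier at B3LYP-D3(BJ)/def2-SVP misses the one at B3LYP-D3(BJ)/def2-TZVP by 0.3 kcal/mol; the class's median added gives a sum of 5.1 kcal/mol, 0.8 kcal/mol away: within the allowance; on this step the median added makes the miss larger, not smaller; the allowance is the greater distance from the median to an end of the span, so a step past the end nearer the median may still lie within it. This step is one of the 64 steps counted.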